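How far along its path does the saddle point of this step lie, and where does that stand among the steps of its class: `C[S@:6](=[O:9])[CH2:2][CH2:3]C1CC1>>C[S:6][OH:9].C1CC1[CH:3]=[CH2:2]`?

Let us start with the bonds that have to be made and broken. H3-O9 forms, H3-C3 breaks and C2-S6 breaks, while C3-C2 rises to a double bond and S6-O9 drops to a single bond. As drawn, from left to right, this step is a sulfoxide syn elimination.

Now walk through the structures atom by atom. The reactant, `C[S@:6](=[O:9])[CH2:2][CH2:3]C1CC1`, is one neutral molecule, a sulfoxide, and no atom in it is drawn with a formal charge. Its sulfur, S6, carries three groups as drawn: a methyl group, the oxygen O9 and the methylene carbon C2. The sulfur is also drawn with a defined configuration. From C2 the chain runs on to C3, which is a methylene carbon as well. One of the two hydrogens on C3 is H3, the hydrogen that moves. The other substituent on C3 is a cyclopropyl group. The cyclopropyl group is a ring of three carbon atoms, and none of its bonds stands on the list of those that change.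

So the atoms that react are five: O9, S6, C2, C3 and H3. O9 starts out bound to S6 alone, and H3 starts out on C3, with C2 lying between C3 and S6 in the chain.

The right-hand side holds two molecules. The first product, `C[S:6][OH:9]`, is methanesulfenic acid. In it S6 keeps its methyl group and its oxygen, and O9 now carries the former H3. The second product, `[CH2:2]=[CH:3]C1CC1`, is vinylcyclopropane. In it C2 is a methylene end with two hydrogens, and C3 carries one hydrogen and the cyclopropyl group, with a double bond between the two carbons.

One molecule thus becomes two in the same step. The chain of two carbons leaves the sulfur as an alkene, and the sulfur keeps the methyl group and gains the hydrogen on its oxygen.

At B3LYP-D3(BJ)/def2-SVP in the gas phase: electronic energies, counted from the minimum at the reactant end of the path; a bond's progress is the share made of its change in Wiberg bond order between the path's two ends. The barrier comes to 24.4 kcal/mol, the reaction energy to +0.6 kcal/mol. The saddle point in numbers: H3-O9 1.29 Å (bond order 0.41), H3-C3 1.33 Å (bond order 0.47) and C2-S6 2.41 Å (bond order 0.42). The 65 steps of its class, computed alike, have a median of 50% for how far the three forming and breaking bonds have come at the saddle point, and eight of ten lie between 49% and 52%; here it is 51% on the mean: this step lies at the upper edge of that span, within a point of its end. These steps split at their median reaction energy, +1.2 kcal/mol: the half with the lower reaction energies has its saddle points at a median of 50%, the other half at 51%: within a point of each other: in this class the two halves do not part; this step is of the half with the lower reaction energies. Over 154 classes computed alike the classes' saddle points lie at a median of 26% in the most downhill third of the classes, by their median reaction energies (-108.0 kcal/mol to -35.0 kcal/mol), of 39% in the middle third and of 51% in the third at the uphill end (-10.0 kcal/mol to +38.3 kcal/mol); this step's class, at +1.2 kcal/mol, stands in the last third; for related steps textbooks know this direction, the more downhill the earlier the saddle point, as the Hammond postulate. Eight of ten or more of the steps of this step's class keep within 2 points of its median; allow for as much on a next step of the class. A basis as small as def2-SVP describes oxidised sulfur poorly. With the geometries unchanged, a better level, ωB97M-V/def2-TZVP, gives this step a barrier of 36.6 kcal/mol and a reaction energy of +10.2 kcal/mol. At ωB97M-V/def2-TZVP the median reaction energy for this step's class would be about +10 kcal/mol in place of +1.2 kcal/mol.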